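In `C/[N:1]=[N+:5](\C)[N-:8]c1c(F)c(F)c(F)c(F)c1F.C[C:6]#[CH:2]>>C[N:1]1[N:5](C)[N:8](c2c(F)c(F)c(F)c(F)c2F)[CH:2]=[C:6]1C`, N1 at one end of the chain of three nitrogens carries a methyl group. The central N5 carries a second methyl group and a formal positive charge, and N8 at the other end carries the pentafluorophenyl ring and a formal negative charge. On the alkyne, C6 bears a methyl group and C2 a hydrogen. Two bonds form, N1-C6 and N8-C2, so the carbon with the methyl group ends up on the nitrogen with the methyl group, and the carbon with the hydrogen ends up on the nitrogen with the pentafluorophenyl ring. N1-N5 drops to a single bond, and C6-C2, triple in the alkyne, is drawn double in the product. The product is a ring of five atoms, N1, N5, N8, C2 and C6, with each substituent still on its original atom and with the formal charges gone. As drawn, from left to right, this step is a 1,3-dipolar cycloaddition of an azimine to an alkyne. The saddle point and the minima on both sides were optimised at B3LYP-D3(BJ)/def2-SVP, and at the saddle point the reacting atoms form a ring of five atoms. Every other level named here is a single point on those geometries. How high is the barrier to forming N1-C6 and N8-C2 at the level of the optimisation, and how far does that number differ at the other levels? What does the reaction energy come to at each? Unless something else is named, an energy here is an electronic energy at B3LYP-D3(BJ)/def2-SVP in the gas phase, and a barrier is counted from the separated molecules. For the step at hand, the calculation gives a barrier of 12.1 kcal/mol in electronic energy above the separated molecules at B3LYP-D3(BJ)/def2-SVP in the gas phase. The step as a whole comes with a reaction energy in electronic energy between the separate, relaxed molecules of the two sides at B3LYP-D3(BJ)/def2-SVP in the gas phase that comes to -52.7 kcal/mol. The next level keeps the functional and exchanges the basis set, and it brings a barrier of 17.8 kcal/mol in electronic energy above the separated molecules at B3LYP-D3(BJ)/def2-TZVP//B3LYP-D3(BJ)/def2-SVP in the gas phase. Beside that barrier stands a reaction energy in electronic energy between the separate, relaxed molecules of the two sides at B3LYP-D3(BJ)/def2-TZVP//B3LYP-D3(BJ)/def2-SVP in the gas phase that comes to -43.2 kcal/mol. Going from B3LYP-D3(BJ)/def2-SVP to B3LYP-D3(BJ)/def2-TZVP//B3LYP-D3(BJ)/def2-SVP, in electronic energy in the gas phase, raises the barrier, counted from the separated molecules, by 5.7 kcal/mol. Another functional on that basis set yields a barrier of 16.2 kcal/mol in electronic energy above the separated molecules at PBE0-D3(BJ)/def2-TZVP//B3LYP-D3(BJ)/def2-SVP in the gas phase. For the whole step it yields a reaction energy in electronic energy between the separate, relaxed molecules of the two sides at PBE0-D3(BJ)/def2-TZVP//B3LYP-D3(BJ)/def2-SVP in the gas phase that comes to -52.3 kcal/mol. Going from B3LYP-D3(BJ)/def2-SVP to PBE0-D3(BJ)/def2-TZVP//B3LYP-D3(BJ)/def2-SVP, in electronic energy in the gas phase, raises the barrier, counted from the separated molecules, by 4.1 kcal/mol. The two remaining levels differ from the level of the optimisation in functional and basis set alike. The first of them returns a barrier of 13.3 kcal/mol in electronic energy above the separated molecules at M06-2X/6-31G(d)//B3LYP-D3(BJ)/def2-SVP in the gas phase, and the whole step has a reaction energy in electronic energy between the separate, relaxed molecules of the two sides at M06-2X/6-31G(d)//B3LYP-D3(BJ)/def2-SVP in the gas phase that comes to -56.2 kcal/mol. Going from B3LYP-D3(BJ)/def2-SVP to M06-2X/6-31G(d)//B3LYP-D3(BJ)/def2-SVP, in electronic energy in the gas phase, raises the barrier, counted from the separated molecules, by 1.2 kcal/mol. The second returns a barrier of 19.1 kcal/mol in electronic energy above the separated molecules at ωB97X-D/6-311+G(d,p)//B3LYP-D3(BJ)/def2-SVP in the gas phase. Its entry for the whole step is a reaction energy in electronic energy between the separate, relaxed molecules of the two sides at ωB97X-D/6-311+G(d,p)//B3LYP-D3(BJ)/def2-SVP in the gas phase that comes to -51.1 kcal/mol. Going from B3LYP-D3(BJ)/def2-SVP to ωB97X-D/6-311+G(d,p)//B3LYP-D3(BJ)/def2-SVP, in electronic energy in the gas phase, raises the barrier, counted from the separated molecules, by 7.0 kcal/mol.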